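One bond forms and two break in `COC[C:5]1([C:3](=[O:4])[N-:2][Cl:9])CC1>>COC[C:5]1([N:2]=[C:3]=[O:4])CC1.[Cl-:9]`: C5-N2 forms, C5-C3 breaks, N2-Cl9 breaks. I read the drawing again. N2 carries the negative charge and the chlorine. C3 holds O4 and stands between N2 and C5. So C5 has to move from C3 to N2, and Cl9 leaves as chloride. C3-N2 rises to a double bond. The ring is three-membered as drawn, and its other substituent is a methoxymethyl group.

As drawn, from left to right, this step is a Hofmann rearrangement of an N-haloamide anion to an isocyanate and a halide ion.

Two questions stand open. How high is the saddle point on this path? And which number earns the name barrier? I fix the ground rules now.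

The level is ωB97M-V/def2-TZVP//B3LYP-D3(BJ)/ma-def2-SVP (with p functions on hydrogen) in a conductor-like polarizable continuum model of water, the energies are given in electronic energy and a barrier is counted from the reactant at its lowest located minimum, unless something else is named; the geometries were optimised in that medium too.

I start with the bare electronic energy, and the calculation gives a 21.9 kcal/mol barrier in electronic energy above the reactant at its lowest located minimum at ωB97M-V/def2-TZVP//B3LYP-D3(BJ)/ma-def2-SVP (with p functions on hydrogen) in a conductor-like polarizable continuum model of water. Now I walk through the kinds of energy, one at a time. The next kind brings a 20.0 kcal/mol barrier in electronic energy with zero-point energy above the reactant at its lowest located minimum at ωB97M-V/def2-TZVP//B3LYP-D3(BJ)/ma-def2-SVP (with p functions on hydrogen) in a conductor-like polarizable continuum model of water. Then I take enthalpy and write down a 20.4 kcal/mol barrier in enthalpy above the reactant at its lowest located minimum at ωB97M-V/def2-TZVP//B3LYP-D3(BJ)/ma-def2-SVP (with p functions on hydrogen) in a conductor-like polarizable continuum model of water. Free energy comes next, and I note a 19.2 kcal/mol barrier in free energy (harmonic, 1 atm) above the reactant at its lowest located minimum at ωB97M-V/def2-TZVP//B3LYP-D3(BJ)/ma-def2-SVP (with p functions on hydrogen) in a conductor-like polarizable continuum model of water. The low modes get their own treatment, and that gives a 19.4 kcal/mol barrier in free energy (low modes after Grimme, 1 atm) above the reactant at its lowest located minimum at ωB97M-V/def2-TZVP//B3LYP-D3(BJ)/ma-def2-SVP (with p functions on hydrogen) in a conductor-like polarizable continuum model of water.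

One setting remains. The standard state of a dissolved species fixes the pressure or concentration at which its free energy is counted. With the other standard state, I have a 19.2 kcal/mol barrier in free energy (harmonic, 1 M) above the reactant at its lowest located minimum at ωB97M-V/def2-TZVP//B3LYP-D3(BJ)/ma-def2-SVP (with p functions on hydrogen) in a conductor-like polarizable continuum model of water. The final combination yields a 19.4 kcal/mol barrier in free energy (low modes after Grimme, 1 M) above the reactant at its lowest located minimum at ωB97M-V/def2-TZVP//B3LYP-D3(BJ)/ma-def2-SVP (with p functions on hydrogen) in a conductor-like polarizable continuum model of water.

Now the starting point of the count. One anion goes in, with no partner beside it. The path has a starting point of its own, and from there I write down a 21.9 kcal/mol barrier in electronic energy above the minimum at the reactant end of the path at ωB97M-V/def2-TZVP//B3LYP-D3(BJ)/ma-def2-SVP (with p functions on hydrogen) in a conductor-like polarizable continuum model of water.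

Where does the step lead? The step shows a -36.6 kcal/mol reaction energy in electronic energy between the minima at the two ends of the path at ωB97M-V/def2-TZVP//B3LYP-D3(BJ)/ma-def2-SVP (with p functions on hydrogen) in a conductor-like polarizable continuum model of water. It also shows a -45.1 kcal/mol reaction energy in electronic energy between the minima at the two ends of the path at B3LYP-D3(BJ)/ma-def2-SVP (with p functions on hydrogen) in a conductor-like polarizable continuum model of water.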